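`C[N:6]1[CH:5]=[C:3](Cc2ccccc2)[C:8](=O)[C:7]1=[O:4]`

N6-C7 and C7-C8 are the bonds to track, on this drawing: `C[N:6]1[CH:5]=[C:3](Cc2ccccc2)[C:8](=O)[C:7]1=[O:4]>>C/[N:6]=[CH:5]/[C:3](Cc1ccccc1)=[C:8]=O.[C-:7]#[O+:4]`. As drawn, from left to right, this step is a loss of carbon monoxide from a pyrrole-2,3-dione to an imidoylketene.

Left side, one molecule: a five-membered ring with one nitrogen and four carbons. Its ring atoms are N6, C5, C3, C8 and C7. C7 is the atom shared by both breaking bonds. It carries O4 as a carbonyl oxygen, and C8 carries a carbonyl oxygen of its own, so C7-C8 joins two carbonyl carbons. N6 carries a methyl group, so N6-C7 is an amide bond. A benzyl group sits on C3, C5 has one hydrogen, and C3-C5 is the one double bond inside the ring.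

Right side, two molecules. With N6-C7 and C7-C8 gone, the ring is open and C7 stands apart with O4 as carbon monoxide, drawn with a formal negative charge on C7 and a formal positive charge on O4. C7-O4 is a triple bond there, where the left side has a double bond. The other molecule is the open-chain imidoylketene. N6-C5 rises to a double bond, the imine end of the chain. C3-C5 drops to a single bond. C8-C3 rises to a double bond, and C8 stands as the middle carbon of the ketene unit, double-bonded on both sides. No bond forms between atoms that are unbonded on the left.

Everything here is at B3LYP-D3(BJ)/def2-SVP in the gas phase, the geometries and harmonic frequencies too; the class is one in which one molecule becomes two; the two reaction energies told here are taken between the separate, relaxed molecules of the two sides, as the product side's energy less the reactant side's. The electronic reaction energy of this step, 39.0 kcal/mol, becomes 34.6 kcal/mol with zero-point energy: the correction amounts to -4.4 kcal/mol. The correction is a change in zero-point energy, the energy that every vibration keeps even at absolute zero: two molecules made from one have fewer vibrations together than the one had. Leaving the class aside and counting all 8,144 computed steps in which one molecule becomes two, none larger than 24 non-hydrogen atoms, the median correction is -3.8 kcal/mol, four in five from -5.0 kcal/mol to -2.4 kcal/mol; for any such step of a class not counted here: take 3.8 kcal/mol off its electronic reaction energy; margin 1.4 kcal/mol. Among 226 counted steps of this class the median correction is -4.8 kcal/mol; -5.1 kcal/mol to -4.6 kcal/mol holds four in five; this step lies over that range. Knowing the class sharpens the estimate: take 4.8 kcal/mol off the electronic reaction energy of a further step to reach the one with zero-point energy, margin 0.3 kcal/mol, as far as that range reaches from the median; neither margin says how accurate a reaction energy is at this level: each measures the spread of the correction. For this step the count of molecules alone leads to 35.2 kcal/mol, the calculation to 34.6 kcal/mol: a gap of 0.6 kcal/mol, inside the count's margin of 1.4 kcal/mol. With the class's median instead, 39.0 kcal/mol less 4.8 kcal/mol makes 34.2 kcal/mol, 0.4 kcal/mol away from the computed 34.6 kcal/mol, outside the class's margin of 0.3 kcal/mol; of the two the class's rule lands nearer. This step's electronic reaction energy is better taken from ωB97M-V/def2-TZVP, which on the same geometries gives +30.3 kcal/mol.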